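`Br[C:2]#[N+:8][O-:5].O=C1C=CC(=O)[CH:7]=[C:1]1F>>O=C1C=CC(=O)[C@@H:7]2[C:2](Br)=[N:8][O:5][C@:1]12F`

`Br[C:2]#[N+:8][O-:5].O=C1C=CC(=O)[CH:7]=[C:1]1Cl>>O=C1C=CC(=O)[C@@H:7]2[C:2](Br)=[N:8][O:5][C@:1]12Cl`

Taken from left to right as drawn, the one reaction is a 1,3-dipolar cycloaddition of a nitrile oxide to an alkene and so is the other.

The fluoro member carries a fluorine atom on C1 where the chloro member carries a chlorine atom, and nothing else differs between the two drawings. The left-hand side of each reaction holds two separate molecules. One is the nitrile oxide, with bromine on C2, a triple bond C2-N8, a positive charge on N8 and a negative charge on O5. The other is a six-membered ring with two carbonyl groups, in which C7 and C1 share one of the two ring double bonds. The right-hand side of each reaction holds one uncharged molecule, in which a five-membered ring of C1, O5, N8, C2 and C7 is fused to the six-membered ring at C7-C1. In both reactions the bonds C2-C7 and O5-C1 are new. C7-C1 drops to a single bond, and C2-N8 is a double bond on the right-hand side. The halogen stands directly on C1, an atom whose bonds change. On the left-hand side, C1 bears the halogen, C7 and a carbonyl carbon. On the right-hand side, it bears these three and O5.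

The structures of reactants and products were optimised once, at B3LYP-D3(BJ)/def2-SVP, and both levels use them; only the level changes; the reaction energies stay electronic and in the gas phase; lower means more negative or less positive, and a lower member is named only where the two differ by more than 1.0 kcal/mol; a reaction energy is, for both members, the difference between the separate, relaxed molecules of the two sides, left-hand side subtracted from right-hand side.

For the reaction energy at B3LYP-D3(BJ)/def2-SVP the calculation returns -45.2 kcal/mol for the fluoro member and -40.3 kcal/mol for the chloro member: the fluoro member is lower in reaction energy by 4.9 kcal/mol.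

At B3LYP-D3(BJ)/def2-TZVP the fluoro member shows a reaction energy of -41.5 kcal/mol, the chloro member one of -36.7 kcal/mol: a difference of 4.8 kcal/mol, and the fluoro member lies lower.

The chloro member's reaction energy less the fluoro member's equals the energy of an exchange on paper, in which the chloro member's reaction runs forwards and the fluoro member's backwards.

From B3LYP-D3(BJ)/def2-SVP to B3LYP-D3(BJ)/def2-TZVP, +3.7 kcal/mol is the shift of the fluoro member's reaction energy and +3.6 kcal/mol that of the chloro member's: the difference goes from +4.9 kcal/mol to +4.8 kcal/mol, a change of 0.1 kcal/mol.

For 865 pairs from 961 reactions of the class, 0.5 kcal/mol is the median size of a difference's change, 4.4 kcal/mol that of a reaction energy's shift; in eight pairs out of ten the change is 0.9 kcal/mol or less; a lower member can be named at B3LYP-D3(BJ)/def2-SVP in 624 pairs: at B3LYP-D3(BJ)/def2-TZVP the same member is lower in 541, the other in none, and the call is too close in 83; that count includes this pair.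

On a further pair from this class, estimate the difference at B3LYP-D3(BJ)/def2-TZVP by the one at B3LYP-D3(BJ)/def2-SVP; eight times out of ten the two lie within 0.9 kcal/mol; of the 624 ranked pairs the ranking survives in 541; for a single reaction energy the median shift is 4.4 kcal/mol, two times the difference's 0.5 kcal/mol or more; agreement between the two settings is counted; the accuracy of either level is a separate matter.

In this pair the difference changes by 0.1 kcal/mol, within the rule's 0.9 kcal/mol; the fluoro member stays the lower member, at B3LYP-D3(BJ)/def2-SVP and at B3LYP-D3(BJ)/def2-TZVP.

How often such an estimate holds was counted on some computed cases of the class; for further cases it may hold less often.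

On the same geometries the more reliable ωB97M-V/def2-TZVP gives reaction energies of -53.9 kcal/mol for the fluoro member and -48.6 kcal/mol for the chloro member.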